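In `CCC[C:7](=[O:1])/[CH:8]=[C:2](/C(F)(F)F)[O:6][SiH3:3]>>CCC/[C:7]([O:1][SiH3:3])=[CH:8]/[C:2](C(F)(F)F)=[O:6]`, the bond O1-Si3 has to form and the bond O6-Si3 has to break. In the drawn reactant, O6 on C2 carries the silyl group and O1 is the carbonyl oxygen on C7; C2 also bears the trifluoromethyl group and C7 the propyl chain. The double bonds have to move as well: C7-C8 rises to a double bond, C2-O6 rises to a double bond, O1-C7 drops to a single bond and C8-C2 drops to a single bond. As drawn, from left to right, this step is a 1,5-shift of a silyl group between the two oxygens of a silyl enol ether of a 1,3-dicarbonyl compound. How high is the barrier of this step, and what does that number depend on? Does it move when the bare electronic energy gives way to other kinds of energy? Does it move when the geometries stay and the level of theory changes?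

A number needs a convention: barriers are counted from the reactant at its lowest located minimum; unless something else is named they are given in electronic energy, in the gas phase, at ωB97M-V/def2-TZVP//B3LYP-D3(BJ)/def2-SVP. On this footing the calculation finds a barrier of 6.0 kcal/mol in electronic energy above the reactant at its lowest located minimum at ωB97M-V/def2-TZVP//B3LYP-D3(BJ)/def2-SVP in the gas phase. The ladder of energies starts from this bare electronic value. Its next rung is a barrier of 6.1 kcal/mol in electronic energy with zero-point energy above the reactant at its lowest located minimum at ωB97M-V/def2-TZVP//B3LYP-D3(BJ)/def2-SVP in the gas phase. The enthalpy of activation is the enthalpy of the saddle point minus that of the reactant, a difference that takes in the zero-point energy and the thermal energy terms. The rung for this step is a barrier of 5.6 kcal/mol in enthalpy above the reactant at its lowest located minimum at ωB97M-V/def2-TZVP//B3LYP-D3(BJ)/def2-SVP in the gas phase. Free energy comes next, and with all vibrations treated as harmonic the step shows a barrier of 7.0 kcal/mol in free energy (harmonic, 1 atm) above the reactant at its lowest located minimum at ωB97M-V/def2-TZVP//B3LYP-D3(BJ)/def2-SVP in the gas phase. The low modes can also be treated after Grimme, which yields a barrier of 6.7 kcal/mol in free energy (low modes after Grimme, 1 atm) above the reactant at its lowest located minimum at ωB97M-V/def2-TZVP//B3LYP-D3(BJ)/def2-SVP in the gas phase. The standard state remains as the last choice. For the two treatments of the modes in turn, the calculation has a barrier of 7.0 kcal/mol in free energy (harmonic, 1 M) above the reactant at its lowest located minimum at ωB97M-V/def2-TZVP//B3LYP-D3(BJ)/def2-SVP in the gas phase and a barrier of 6.7 kcal/mol in free energy (low modes after Grimme, 1 M) above the reactant at its lowest located minimum at ωB97M-V/def2-TZVP//B3LYP-D3(BJ)/def2-SVP in the gas phase.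

The last question concerns the level of theory: keeping the structures of the saddle point and of the minima on both sides as B3LYP-D3(BJ)/def2-SVP gave them, the barrier in electronic energy above the reactant at its lowest located minimum in the gas phase is 6.1 kcal/mol at B3LYP-D3(BJ)/def2-SVP, 8.3 kcal/mol at M06-2X/6-311+G(d,p), 5.9 kcal/mol at M06-2X/6-31G(d), 7.6 kcal/mol at ωB97X-D/6-311+G(d,p) and 6.0 kcal/mol at ωB97M-V/def2-TZVP. Each of these levels also has its own shift. On this comparison, set against B3LYP-D3(BJ)/def2-SVP, M06-2X/6-311+G(d,p)//B3LYP-D3(BJ)/def2-SVP raises the barrier, counted from the reactant at its lowest located minimum, by 2.2 kcal/mol, both in electronic energy in the gas phase. In the same way, set against B3LYP-D3(BJ)/def2-SVP, M06-2X/6-31G(d)//B3LYP-D3(BJ)/def2-SVP moves the barrier, counted from the reactant at its lowest located minimum, by 0.2 kcal/mol, which counts as about the same, both in electronic energy in the gas phase. Likewise, set against B3LYP-D3(BJ)/def2-SVP, ωB97X-D/6-311+G(d,p)//B3LYP-D3(BJ)/def2-SVP raises the barrier, counted from the reactant at its lowest located minimum, by 1.5 kcal/mol, both in electronic energy in the gas phase.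

Where does the step lead? The path closes with a reaction energy of 0.3 kcal/mol in electronic energy between the minima at the two ends of the path at B3LYP-D3(BJ)/def2-SVP in the gas phase. The step shows a reaction energy of 1.1 kcal/mol in electronic energy between the minima at the two ends of the path at ωB97M-V/def2-TZVP//B3LYP-D3(BJ)/def2-SVP in the gas phase.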